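Start with the groups you can read off at the reacting atoms in this drawing: `FC(F)(F)[C:2]#[N+:6][O-:9].C/[CH:1]=[N:7]/c1ccccc1>>C[C@@H:1]1[O:9][N:6]=[C:2](C(F)(F)F)[N:7]1c1ccccc1`. The step drawn here, read from left to right, is a 1,3-dipolar cycloaddition of a nitrile oxide to an imine. What do you have on the left? Two molecules. The nitrile oxide carries a trifluoromethyl group on C2, and a triple bond joins C2 to N6. N6 bears a formal positive charge and O9, bonded to it, a formal negative charge. The imine has a double bond between C1 and N7. What sits on those two atoms? C1 carries a methyl group and one hydrogen, and N7 carries a phenyl group.

What do you have on the right? One molecule, built around a ring of five atoms: one oxygen, two nitrogens and two carbons. Which bonds are new? Two of them. C2-N7 forms, joining the carbon of the nitrile oxide to the nitrogen of the imine. O9-C1 forms, joining the oxygen of the nitrile oxide to the carbon of the imine. And what is gone? No pair of bonded atoms comes apart in the drawing. N7-C1 drops to a single bond, and C2-N6, triple on the left, is drawn double on the right. The formal charges on N6 and O9 are gone as well, and the product is drawn with none. C1 is a stereocentre in the product, drawn as one enantiomer.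

The class is one in which two molecules become one; the two reaction energies told here are taken between the separate, relaxed molecules of the two sides, as the product side's energy less the reactant side's; geometries, harmonic frequencies and energies are all computed at B3LYP-D3(BJ)/def2-SVP in the gas phase; each species counts as an ideal gas at 1 atm, 298.15 K. The electronic reaction energy of this step, -43.3 kcal/mol, becomes -24.2 kcal/mol in free energy: the correction amounts to +19.1 kcal/mol. Two molecules end as one, so free motion has turned into vibration: the entropy term alone comes to +16.4 kcal/mol; zero-point energy and thermal enthalpy make up the other +2.7 kcal/mol of the correction. Over all 22,021 computed steps in which two molecules become one, whatever their class, none larger than 28 non-hydrogen atoms, +18.1 kcal/mol is the median correction, and from +16.1 kcal/mol to +19.7 kcal/mol lie four in five; where no class is known, add 18.1 kcal/mol to the electronic reaction energy and keep a margin of 2.0 kcal/mol. That count is mostly of cycloadditions, though, and a whole class of any kind can lie outside its margin, often at about 15 kcal/mol. Set apart as this class, 74 counted steps show a median correction of +17.5 kcal/mol, with +16.3 kcal/mol to +18.8 kcal/mol for four in five; the step told here stands over that range. The class's rule gives a further step's reaction energy in free energy as its electronic reaction energy plus 17.5 kcal/mol, give or take 1.3 kcal/mol (how far that range reaches from its median); both margins are on the correction between the two kinds of energy, neither on the level's own error. This step by the coarser rule: -25.2 kcal/mol, against -24.2 kcal/mol from the calculation, a gap of 1.0 kcal/mol, inside that rule's margin of 2.0 kcal/mol. The class's rule yields -43.3 kcal/mol plus 17.5 kcal/mol, that is -25.8 kcal/mol, and leaves 1.6 kcal/mol to the computed -24.2 kcal/mol: outside the class's margin of 1.3 kcal/mol; the nearer estimate is the coarser one.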